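Which bonds have to be made and which broken here? Read them off by atom label in `C[Se:7]c1cc(F)cc(F)c1.C[C:3](=[O:5])[O:1][OH:2]>>C[Se@@:7](c1cc(F)cc(F)c1)=[O:2].C[C:3]([OH:5])=[O:1]`. The step drawn here, read from left to right, is an oxidation of a selenide to the selenoxide by a peracid. Two bonds form, Se7-O2 and H2-O5, and two break, O2-H2 and O2-O1.

What do you have on the left? The selenide has its selenium, Se7, joined to two carbons: that of a methyl group and one of a six-membered benzene ring. Two fluorine atoms sit on that ring, each meta to Se7. Its partner is peracetic acid, and you can walk along it atom by atom: a methyl group on C3, O5 double-bonded to C3, O1 single-bonded to C3, O2 joined to O1, and H2 at the end of the chain on O2. Which oxygen does selenium take up? O2, the outer oxygen of that chain.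

And on the right? The selenoxide has three groups on Se7: the methyl group, the difluorinated ring and O2, with Se7-O2 drawn as a double bond. Its selenium is drawn as a stereocentre, with one defined configuration. The second product is acetic acid, with the methyl group, O1 and O5 on C3 and with the former H2 on O5. What has happened at C3? C3-O5 drops to a single bond and O1-C3 rises to a double bond, which makes O1 the carbonyl oxygen and O5 the hydroxyl oxygen. Do you find any formal charges? None is drawn on either side.

One set of geometries, optimised at B3LYP-D3(BJ)/def2-SVP, serves both levels; all energies are electronic energies in the gas phase; a reaction energy is the difference between the separate, relaxed molecules of the two sides. This step's reaction energy reads -23.6 kcal/mol at B3LYP-D3(BJ)/def2-SVP and -29.0 kcal/mol at ωB97M-V/def2-TZVP: the reaction energy shifts by -5.4 kcal/mol. In this class, with 36 steps counted, the shift has a median of -5.4 kcal/mol, eight of ten from -6.0 kcal/mol to -4.1 kcal/mol; among those counted, this step lies inside that span. For a further step of this class, take 5.4 kcal/mol off its reaction energy at B3LYP-D3(BJ)/def2-SVP to estimate the one at ωB97M-V/def2-TZVP; the margin is 1.3 kcal/mol (how far the span above reaches from its median); the margin tells how well the one level can stand in for the other in this class, not how accurate either is. Worked on this step, -23.6 kcal/mol less 5.4 kcal/mol makes -29.0 kcal/mol: the value at ωB97M-V/def2-TZVP, to the tenth.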